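At the reactant end of the path two separate molecules face each other, `C/[N+:7]([CH2-:2])=[CH:1]/C#N` and `CO/[CH:4]=[CH:8]/C`, and every bond is still as drawn. The first carries a three-atom unit, C2, N7 and C1: a methylene end C2 with a formal negative charge, a nitrogen N7 with a formal positive charge and a methyl group, and a carbon C1 that bears the cyano group. The second is an alkene, C4 and C8, with a methoxy group on C4 and a methyl group on C8. The product, `CO[C@@H:4]1[C@H:1](C#N)[N:7](C)[CH2:2][C@H:8]1C`, is a five-membered ring with one nitrogen in it.

Reading the two sides against each other names the changes. C1-C4 forms and C2-C8 forms, so the ring closes through the two ends of the three-atom unit and the two alkene carbons. C4-C8 and C1-N7 each drop to a single bond. The shape of the transition state treated in this case is endo. Endo and exo go by the alkene's methyl group here, and not by its ether group.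

What the drawings leave open can be put as three questions. Where on the path does the transition state lie? How high is it? Do the two new bonds change in one motion, or does one of them go before the other?

Two conventions are needed to follow the path. On the bonds, by bond order is meant the Wiberg bond order in the IAO basis, by charge the IAO charge. On the energies, energies are given in electronic energy at B3LYP-D3(BJ)/def2-SVP in the gas phase, unless something else is named, and a barrier is counted from the complex of the two partners.

The place to look at is the top of the energy profile, and there the two distances between the partners, one at the methylene end and one at the carbon with the cyano group. In the calculation, at 29% of the stretch of the path in which the bonds change the electronic energy at B3LYP-D3(BJ)/def2-SVP in the gas phase is 8.8 kcal/mol above the complex of the two partners, with C1-C4 at 2.80 Å (bond order 0.18), C2-C8 at 2.15 Å (0.38). On the question of position, the transition state lies at 29% of the stretch of the path in which the bonds change. The climb to this point is a barrier in electronic energy above the complex of the two partners at B3LYP-D3(BJ)/def2-SVP in the gas phase that comes to 8.8 kcal/mol. A single-point energy on the same geometries yields a barrier in electronic energy above the complex of the two partners at ωB97M-V/def2-TZVP//B3LYP-D3(BJ)/def2-SVP in the gas phase that comes to 11.3 kcal/mol.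

Beyond the top, the same two contacts remain the thing to watch, now on the product side, where the ring is closing. Further on, at 74% of the stretch of the path in which the bonds change the electronic energy at B3LYP-D3(BJ)/def2-SVP in the gas phase is 15.0 kcal/mol below the complex of the two partners, with C1-C4 at 2.19 Å (bond order 0.60), C2-C8 at 1.57 Å (0.94).

There remains the question of sequence, which concerns the whole stretch and is answered by following both bond orders through it. The computed path shows that C2-C8 is half changed at 35% of the stretch of the path in which the bonds change, while C1-C4 is half changed at 60% of that stretch. As for the sequence itself, along the path C2-C8 changes before C1-C4.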